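How high is the barrier of `O=C[c:4]1[cH:1][cH:6]o[cH:7]1.FC(F)C[CH:3]=[O:5]>>O=C[C:4]1=[CH:1][C@H:6]2O[C@@H:7]1[O:5][C@H:3]2CC(F)F`, and what does its transition state look like?

Seeing only these structures, the forecaster thought that neither molecule would take to this reaction easily. As drawn, from left to right, this step is a hetero-Diels-Alder reaction of a diene with a heterodienophile. Partner A is `O=C[c:4]1[cH:1][cH:6]o[cH:7]1`, which bears C1, C4, C6 and C7, and partner B is `[O:5]=[CH:3]CC(F)F`, which bears C3 and O5.

Let us read the drawing together before going on. In partner A, C6 and C7 are the two ring carbons bonded to the ring oxygen, and the formyl group stands on C4, next to C7. In partner B, C3 is the carbonyl carbon, O5 is its oxygen, and a difluoroethyl chain hangs on C3. Two bonds form, C6-C3 and C7-O5, and in the product the old ring oxygen bridges C6 and C7. C1-C4 rises to a double bond, and C6-C1, C4-C7 and C3-O5 drop to single bonds.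

Now follow the forecaster's reasoning from there. The forecaster reasoned that partner A would have to give up the stabilisation of its ring. It expected the formyl group on C4 to pull electron density out of that ring. The forecaster judged the aldehyde of partner B a reluctant reactant without a catalyst. The forecaster thought that the difluoroethyl chain would make C3 more electrophilic, but it thought this would help only somewhat. The forecaster expected all this to push the barrier up, and it expected the union of two molecules to add to the barrier in free energy.

For the new bonds, the forecaster reasoned that C3 would be the electrophilic end of the aldehyde. It thought that C6 would be the more nucleophilic end of the ring, since C6 stood away from the formyl group. It expected C6-C3 to be well formed at the transition state. It expected C7-O5 to stay long, since C7 stood next to the carbon bearing that group. The forecaster pictured the whole transition state as central.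

Now let us open the calculation and take one question at a time. The saddle point is endo, and its reacting atoms form a ring of six atoms. The calculation locates it with a single imaginary frequency of 537i cm-1.

Start with the geometry. For the new carbon-carbon bond, the optimised structure has C6-C3 measuring 1.90 Å at the transition state. The forecast of 2.05 Å for C6-C3 is 0.15 Å longer than the calculated value and counts as a hit. Turning to the new carbon-oxygen bond, the same structure has C7-O5 measuring 1.95 Å. The forecast of 2.35 Å for C7-O5 is 0.40 Å longer than the calculated value. The product structure then has C6-C3 measuring 1.58 Å at the product end of the path and C7-O5 measuring 1.45 Å.

Lengths are one measure, and electrons give us another. For what comes now, bond orders are Wiberg bond orders in the IAO basis and charges are IAO charges, at B3LYP-D3(BJ)/def2-SVP. The new bonds stand at a C6-C3 bond order of 0.57 at the transition state and a C7-O5 bond order of 0.40. Within partner A, the saddle point carries a C1-C4 bond order of 1.52, a C6-C1 bond order of 1.22 and a C4-C7 bond order of 1.18. The carbonyl of partner B shows a C3-O5 bond order of 1.33. Between the partners, partner A has given up 0.26 e of charge at the transition state, and partner B has taken up 0.26 e of charge at the transition state.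

Two further views of the saddle point help here. In the motion across it, C6-C3 makes up 60% of the stretching of the two forming bonds in the imaginary mode, and C7-O5 makes up 40% of the stretching of the two forming bonds in the imaginary mode. Measured along the bond orders, C6-C3 has made 61% of its change in bond order at the transition state, and C7-O5 has made 44% of its change in bond order. The two forming bonds have made 52% of their change in bond order on average. On the look of the transition state, the blind forecast that the transition state would be central holds: the transition state is central. The path has a single stage.

That leaves your first question, the height of the barrier. Unless something else is named, barriers are counted from the separated molecules and given in free energy (low modes after Grimme, 1 M), in the gas phase, at ωB97M-V/def2-TZVP//B3LYP-D3(BJ)/def2-SVP.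

It helps to begin with what it takes to bend each molecule into shape and what the two bent molecules give back to each other. The 29.6 kcal/mol of electronic energy to distort partner A, the 20.6 kcal/mol of electronic energy to distort partner B and the electronic interaction energy of -27.9 kcal/mol between them add up to the barrier of 22.3 kcal/mol in electronic energy above the separated molecules at B3LYP-D3(BJ)/def2-SVP in the gas phase. Of the two bending costs, the electronic distortion energy of partner B at B3LYP-D3(BJ)/def2-SVP in the gas phase, 20.6 kcal/mol, is smaller than that of partner A, 29.6 kcal/mol.

Surroundings can be added to the model as well. At B3LYP-D3(BJ)/def2-SVP, in electronic energy, a conductor-like polarizable continuum model of acetonitrile in place of the gas phase raises the barrier, counted from the separated molecules, by 2.1 kcal/mol. At B3LYP-D3(BJ)/def2-SVP, in electronic energy, a conductor-like polarizable continuum model of toluene in place of the gas phase raises the barrier, counted from the separated molecules, by 1.2 kcal/mol.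

For the balance of the whole step, the calculation gives a reaction energy of 18.7 kcal/mol at ωB97M-V/def2-TZVP//B3LYP-D3(BJ)/def2-SVP in the gas phase, in free energy (low modes after Grimme, 1 M), between the separate, relaxed molecules of the two sides.

Last comes the free-energy barrier itself. Level after level on the same structures (the saddle point and the minima on both sides, from B3LYP-D3(BJ)/def2-SVP), the barrier in free energy (low modes after Grimme, 1 M) above the separated molecules in the gas phase reads 36.6 kcal/mol at B3LYP-D3(BJ)/def2-SVP, 38.6 kcal/mol at M06-2X/6-311+G(d,p), 35.8 kcal/mol at M06-2X/6-31G(d), 40.3 kcal/mol at ωB97X-D/6-311+G(d,p) and 39.3 kcal/mol at ωB97M-V/def2-TZVP. The blind forecast of 36.0 kcal/mol for the barrier in free energy (low modes after Grimme, 1 M) above the separated molecules at ωB97M-V/def2-TZVP//B3LYP-D3(BJ)/def2-SVP in the gas phase lies 3.3 kcal/mol under the calculated value.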